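Let us write the step on the board: `C[C:7](=[O:6])[C:1](c1ccccn1)=[C:2]=[O:4].C[C:3]#[CH:5]>>C[c:7]1[o:6][cH:5][c:3](C)[c:2](=[O:4])[c:1]1-c1ccccn1`.

Two bonds have to be made: O6-C5 and C2-C3. O6 is the carbonyl oxygen of the acetyl group on C1, and C5 is the alkyne carbon that carries the hydrogen. C2 is the ketene carbon, bonded to O4, and C3 is the alkyne carbon that carries the methyl group. Nothing has to break outright as drawn; what we see are bonds that change their order. O6-C7 drops to a single bond, C7-C1 rises to a double bond, C1-C2 drops to a single bond, and the triple bond C5-C3 ends up as a double bond. The pyridyl ring stays attached to C1. Reading the drawn product, we count a six-membered ring with one oxygen in it. As drawn, from left to right, this step is a [4+2] cycloaddition of an alpha-oxoketene with an alkyne to a 4H-pyran-4-one.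

We locate the saddle point and the minima on both sides at B3LYP-D3(BJ)/def2-SVP, and each further level is a single point on those geometries. That leaves us two questions. How high is the barrier at the geometry's own level, and what do the other levels give for this one saddle point? What follows is electronic energy at B3LYP-D3(BJ)/def2-SVP in the gas phase wherever nothing else is named, with each barrier counted from the separated molecules.

The climb to the saddle point comes out as a barrier of 21.1 kcal/mol in electronic energy above the separated molecules at B3LYP-D3(BJ)/def2-SVP in the gas phase. Next on the board we write a barrier of 26.3 kcal/mol in electronic energy above the separated molecules at B3LYP/6-31G(d)//B3LYP-D3(BJ)/def2-SVP in the gas phase. Beside it stands a barrier of 20.3 kcal/mol in electronic energy above the separated molecules at PBE0-D3(BJ)/def2-SVP//B3LYP-D3(BJ)/def2-SVP in the gas phase. The third single point brings a barrier of 29.7 kcal/mol in electronic energy above the separated molecules at ωB97X-D/def2-TZVP//B3LYP-D3(BJ)/def2-SVP in the gas phase.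

Now the end of the path: where does the product lie against the two starting molecules? The geometry's own level brings a -60.9 kcal/mol reaction energy in electronic energy between the separate, relaxed molecules of the two sides at B3LYP-D3(BJ)/def2-SVP in the gas phase. The first single point brings a -55.0 kcal/mol reaction energy in electronic energy between the separate, relaxed molecules of the two sides at B3LYP/6-31G(d)//B3LYP-D3(BJ)/def2-SVP in the gas phase. The second brings a -68.5 kcal/mol reaction energy in electronic energy between the separate, relaxed molecules of the two sides at PBE0-D3(BJ)/def2-SVP//B3LYP-D3(BJ)/def2-SVP in the gas phase. The third brings a -54.4 kcal/mol reaction energy in electronic energy between the separate, relaxed molecules of the two sides at ωB97X-D/def2-TZVP//B3LYP-D3(BJ)/def2-SVP in the gas phase.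

Back to the saddle point, and to the distance of each single point from the geometry's own level, taken in the order we have used so far. Going from B3LYP-D3(BJ)/def2-SVP to B3LYP/6-31G(d)//B3LYP-D3(BJ)/def2-SVP, in electronic energy in the gas phase, raises the barrier, counted from the separated molecules, by 5.2 kcal/mol. Next on the board, going from B3LYP-D3(BJ)/def2-SVP to PBE0-D3(BJ)/def2-SVP//B3LYP-D3(BJ)/def2-SVP, in electronic energy in the gas phase, moves the barrier, counted from the separated molecules, by 0.8 kcal/mol, which counts as about the same. Finally, going from B3LYP-D3(BJ)/def2-SVP to ωB97X-D/def2-TZVP//B3LYP-D3(BJ)/def2-SVP, in electronic energy in the gas phase, raises the barrier, counted from the separated molecules, by 8.6 kcal/mol.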